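Student: What happens to this ring closure when the methyl group on the alkyne is swapped for a methylthio group?

Tutor: Let us begin with the drawing, `CC[C:6]#[N+:7][N-:1]c1ccccc1.C[C:8]#[CH:9]>>CC[c:6]1[n:7][n:1](-c2ccccc2)[c:8](C)[cH:9]1`. One partner, `CC[C:6]#[N+:7][N-:1]c1ccccc1`, carries an ethyl group on C6 and a phenyl group on N1. The other partner is `C[C:8]#[CH:9]`, with a methyl group on C8 and only a hydrogen on C9. Its replacement is `CS[C:8]#[CH:9]`, where a methylthio group stands on C8 instead. I will call these two reactions the methyl member and the methylthio member. C8 closes onto N1 and C9 closes onto C6, so two bonds form, N1-C8 and C6-C9. The group that varies sits directly on an atom that gains a bond.

Before any calculation, the forecaster reasoned that C6 would be electrophilic and N1 nucleophilic. The alkyne would then be best attacked with C9 electron-rich and C8 electron-poor. The forecaster judged that a methyl group would hardly polarize the triple bond. The sulfur lone pair should conjugate with the triple bond, which would raise the alkyne's highest occupied orbital and push electron density onto C9. The sulfur should also pull the lowest empty orbital down, so that C8 could better accept electron density from N1. The forecaster expected both frontier interactions to be strengthened with sulfur. It concluded that the methylthio member would have the lower barrier and guessed how wide the gap would be.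

Here the level is ωB97M-V/def2-TZVP//B3LYP-D3(BJ)/def2-SVP in the gas phase, energies are told in electronic energy and a barrier is measured from the separated molecules, save where something else is named. On the direction of the change, the blind forecast that the methylthio member would have the lower barrier holds: the barrier in electronic energy above the separated molecules at ωB97M-V/def2-TZVP//B3LYP-D3(BJ)/def2-SVP in the gas phase for the methyl member, 7.4 kcal/mol, is higher than that for the methylthio member, 5.4 kcal/mol. The blind forecast of 2.5 kcal/mol for the gap by which the methylthio member would lie below the other, both barriers taken in electronic energy above the separated molecules at ωB97M-V/def2-TZVP//B3LYP-D3(BJ)/def2-SVP in the gas phase, came out 0.5 kcal/mol too large, which counts as a hit. With the methylthio group on C8, the barrier in electronic energy above the separated molecules at ωB97M-V/def2-TZVP//B3LYP-D3(BJ)/def2-SVP in the gas phase of the methylthio member lies 2.0 kcal/mol below that of the methyl member.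

Now let us look at each transition state. Bond orders are Wiberg bond orders in the IAO basis, at B3LYP-D3(BJ)/def2-SVP. The group stands on C8. The bond to ask about next is N1-C8. N1-C8 at the transition state of the methyl member, 2.62 Å, is shorter than that bond at the transition state of the methylthio member, 2.67 Å. Taking both new bonds into view, the methyl member has C6-C9 at 2.27 Å and N1-C8 at 2.62 Å at the transition state of the methyl member, and the methylthio member has C6-C9 at 2.25 Å and N1-C8 at 2.67 Å at the transition state of the methylthio member. The two members are about the same in the C6-C9 distance and the mean share of their change in bond order that the two forming bonds have made, all at the transition state.

How evenly do the two bonds change? The methyl member shows a synchronicity of 0.76 at the transition state of the methyl member, and the methylthio member shows a synchronicity of 0.71 at the transition state of the methylthio member. On the position along the path, the transition state is early in both members.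

Then there is the place where the step ends, the finished ring. The reaction energy in electronic energy between the separate, relaxed molecules of the two sides at ωB97M-V/def2-TZVP//B3LYP-D3(BJ)/def2-SVP in the gas phase for the methyl member, -106.8 kcal/mol, and that for the methylthio member, -107.1 kcal/mol, are about the same.

One further pair of barriers remains for you to set beside the first: the barrier in electronic energy above the separated molecules at B3LYP-D3(BJ)/def2-SVP in the gas phase for the methylthio member, 1.2 kcal/mol, is lower than that for the methyl member, 3.7 kcal/mol.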